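Question: in the step `CC(=O)c1ccc(/[N:5]=[CH:7]/[CH:6]=[N+:8]=[N-:1])cc1>>CC(=O)c1ccc(-[n:5]2[cH:7][cH:6][n:8][n:1]2)cc1`, which bonds change between which atoms, and where does the barrier of this step stand in its class?

N5, the imine nitrogen, carries a benzene ring with an acetyl group para to N5, and the two carbons next in the chain, C7 and C6, carry one hydrogen each. As drawn, from left to right, this step is a ring closure of an alpha-diazoimine to a 1,2,3-triazole.

C7 is double-bonded to N5 and single-bonded to C6. C6 is double-bonded to N8, which carries a formal positive charge, and N8 is double-bonded to the terminal atom N1, which carries a formal negative charge. The open chain N5, C7, C6, N8, N1 has N5 and N1 at its two ends. The new bond N5-N1 forms and closes the chain on itself. N5-C7 and C6-N8 drop to single bonds, and C7-C6 rises to a double bond. Both formal charges are absent from the product `CC(=O)c1ccc(-n2ccnn2)cc1`. Its ring holds five atoms, three of them nitrogen and two of them carbon.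

The level is B3LYP-D3(BJ)/def2-SVP throughout, and the kind of energy is electronic; the zero of every barrier is the minimum at the reactant end of the path; nothing was optimised in a solvent model: the gas-phase geometries are kept, and the energy in such a model is computed on them as they are. In the gas phase this step's barrier is 7.5 kcal/mol; in a conductor-like polarizable continuum model of acetonitrile it is 8.5 kcal/mol, a shift of +1.0 kcal/mol with the change of medium. Taking the 39 counted steps of the class together, the barrier shifts by a median of +0.8 kcal/mol, in eight of ten steps by +0.7 kcal/mol to +1.0 kcal/mol; this step, itself counted, lies at the upper edge of that span. As for a further step of this class, the estimate of the barrier in the conductor-like model of acetonitrile is the value in the gas phase plus 0.8 kcal/mol; the margin on that is 0.2 kcal/mol, the span's greatest distance from the median; the margin tells how well the one medium's barrier can stand in for the other's, nothing on the continuum model's accuracy. For the step at hand, 7.5 kcal/mol plus 0.8 kcal/mol gives 8.3 kcal/mol, beside 8.5 kcal/mol computed in the conductor-like model of acetonitrile, so that 0.2 kcal/mol lies between the two, inside the margin; with nothing added the gap would be 1.0 kcal/mol.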